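The question is how high the barrier of the step below comes out at each level of theory applied to the same saddle point, and what each level does to that number.

As drawn in `FC(F)(F)[C:3]([CH:6]=[CH2:4])=[CH2:7].CO/[CH:8]=[CH:5]/C#N>>CO[C@H:8]1[CH2:4][CH:6]=[C:3](C(F)(F)F)[CH2:7][C@@H:5]1C#N`, the trifluoromethyl group sits on C3, which carries the methylene end C7 and is joined through C6 to the second methylene end, C4. In the other molecule the methoxy group sits on C8 and the cyano group on C5, the two carbons of its double bond. C4-C8 forms and C7-C5 forms, so two new bonds link the molecules, and the product holds a ring of six carbons. C6-C3 rises to a double bond, while C4-C6, C3-C7 and C8-C5 each drop to a single bond. In the product the methoxy group and the cyano group stand on neighbouring ring carbons, C8 and C5.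

The step drawn here, read from left to right, is a Diels-Alder reaction.

At the saddle point the reacting atoms form a ring of six atoms, and the shape is endo, with the cyano group as the reference group. The saddle point and the minima on both sides were optimised at B3LYP-D3(BJ)/def2-SVP, in the gas phase, and every other level is a single point on those geometries. How high is the barrier at each level, and what does going to a given level do to it? What follows is electronic energy at B3LYP-D3(BJ)/def2-SVP in the gas phase, with each barrier counted from the separated molecules, wherever nothing else is named.

Begin with the shifts, taken level by level from the geometry's own level. In the calculation, from B3LYP-D3(BJ)/def2-SVP to B3LYP/6-31G(d)//B3LYP-D3(BJ)/def2-SVP the barrier, counted from the separated molecules, rises by 9.5 kcal/mol; both barriers are in electronic energy in the gas phase. Next in the row, from B3LYP-D3(BJ)/def2-SVP to M06-2X/6-311+G(d,p)//B3LYP-D3(BJ)/def2-SVP the barrier, counted from the separated molecules, rises by 3.8 kcal/mol; both barriers are in electronic energy in the gas phase. After that, from B3LYP-D3(BJ)/def2-SVP to PBE0-D3(BJ)/def2-TZVP//B3LYP-D3(BJ)/def2-SVP the barrier, counted from the separated molecules, moves by 1.0 kcal/mol: the two values count as about the same; both barriers are in electronic energy in the gas phase. Last in the row, from B3LYP-D3(BJ)/def2-SVP to ωB97X-D/def2-TZVP//B3LYP-D3(BJ)/def2-SVP the barrier, counted from the separated molecules, rises by 7.5 kcal/mol; both barriers are in electronic energy in the gas phase.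

What does the dispersion term do by itself? Here, at B3LYP-D3(BJ)/def2-SVP, in electronic energy, the D3(BJ) dispersion term lowers the barrier, counted from the separated molecules, by 9.7 kcal/mol.

Now the barriers themselves, in the same order of levels. In the calculation, keeping the structures of the saddle point and of the minima on both sides as B3LYP-D3(BJ)/def2-SVP gave them, the barrier in electronic energy above the separated molecules in the gas phase is 17.6 kcal/mol at B3LYP-D3(BJ)/def2-SVP, 27.1 kcal/mol at B3LYP/6-31G(d), 27.3 kcal/mol at B3LYP/def2-SVP, 21.4 kcal/mol at M06-2X/6-311+G(d,p), 18.6 kcal/mol at PBE0-D3(BJ)/def2-TZVP and 25.1 kcal/mol at ωB97X-D/def2-TZVP.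

What remains is the step as a whole, from the separate reactants to the product, with the levels taken in the same order. The step comes to a reaction energy of -41.5 kcal/mol between the separate, relaxed molecules of the two sides, in electronic energy at B3LYP-D3(BJ)/def2-SVP in the gas phase. The two single points that open the row give a reaction energy of -33.3 kcal/mol between the separate, relaxed molecules of the two sides, in electronic energy at B3LYP/6-31G(d)//B3LYP-D3(BJ)/def2-SVP in the gas phase and a reaction energy of -33.5 kcal/mol between the separate, relaxed molecules of the two sides, in electronic energy at B3LYP/def2-SVP//B3LYP-D3(BJ)/def2-SVP in the gas phase. The next single point gives a reaction energy of -43.8 kcal/mol between the separate, relaxed molecules of the two sides, in electronic energy at M06-2X/6-311+G(d,p)//B3LYP-D3(BJ)/def2-SVP in the gas phase. The row closes with a reaction energy of -45.4 kcal/mol between the separate, relaxed molecules of the two sides, in electronic energy at PBE0-D3(BJ)/def2-TZVP//B3LYP-D3(BJ)/def2-SVP in the gas phase and a reaction energy of -42.4 kcal/mol between the separate, relaxed molecules of the two sides, in electronic energy at ωB97X-D/def2-TZVP//B3LYP-D3(BJ)/def2-SVP in the gas phase.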